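Let me read the drawing: `FC(F)[CH2:4][OH:1].C[C:7](C)=[N:3]c1ccc(Br)cc1>>FC(F)[CH:4]=[O:1].C[CH:7](C)[NH:3]c1ccc(Br)cc1`. On the left, C4 carries O1, H4 and a difluoromethyl group. O1 carries H1. In the other molecule, C7 carries two methyl groups and a double bond to N3. N3 carries a bromophenyl ring. Those are the neighbours I have to work with.

The step drawn here, read from left to right, is an uncatalysed transfer of two hydrogens from an alcohol to an imine.

I list the changes. H4-C4 breaks and H4-C7 forms. O1-H1 breaks and H1-N3 forms. That makes two bonds formed and two broken. C4-O1 rises to a double bond. C7-N3 drops to a single bond.

Now, what could be expected from these structures alone? The forecaster reasoned that a discrete ionic intermediate would be too costly, and that both hydrogens would cross in one smooth rise and fall. It reasoned that the difluoromethyl group would make the hydroxyl proton more acidic and H4 more reluctant to leave C4. The forecaster expected O1-H1 to stretch first, with H1 running ahead toward N3. Only then should H4 cross to C7. The forecaster judged that crossing to be the harder part and expected it to dominate the saddle point. Overall the transition state should sit roughly midway. The forecaster reasoned that the step would be intrinsically costly, and that the electron-poor carbon would push the barrier higher still.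

I follow the path now. Unless something else is named, an energy here is an electronic energy at B3LYP-D3(BJ)/def2-SVP in the gas phase and a barrier is counted from the complex of the two partners. Charges are IAO charges and bond orders are Wiberg bond orders in the IAO basis.

My eye goes to O1-H1 and H1-N3. 25% of the way along the stretch of the path in which the bonds change, the electronic energy at B3LYP-D3(BJ)/def2-SVP in the gas phase lies 28.0 kcal/mol above the complex of the two partners; H4-C7 measures 1.70 Å (bond order 0.14), H1-N3 measures 1.22 Å (0.50), H4-C4 measures 1.15 Å (0.77), O1-H1 measures 1.30 Å (0.39). Do these two bonds move one after the other? Along the path O1-H1 and H1-N3 change together. And O1-H1 against H4-C4? The blind forecast that O1-H1 would change before H4-C4 along the path holds: along the path H4-C4 lags behind O1-H1. I note the marks for those two bonds. O1-H1 has made half of its change by 25% of the stretch of the path in which the bonds change, and H4-C4 has made half of its change by 44% of that stretch.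

Where does the transition state lie? 38% of that stretch lies before the transition state. By bond order, the blind forecast that the transition state would be central holds: the four forming and breaking bonds have made 56% of their change in bond order at the transition state, on average: by that measure (under 40% early, over 60% late) it is central; where it lies on the way, in per cent of the stretch, is another measure.

How high is the pass? The calculation gives a barrier of 38.3 kcal/mol at ωB97M-V/def2-TZVP//B3LYP-D3(BJ)/def2-SVP in the gas phase, in electronic energy, above the complex of the two partners. The path itself has a barrier of 31.1 kcal/mol at B3LYP-D3(BJ)/def2-SVP in the gas phase, in electronic energy, above the complex of the two partners. The blind forecast of 34.0 kcal/mol for the barrier in electronic energy above the complex of the two partners at B3LYP-D3(BJ)/def2-SVP in the gas phase came out 2.9 kcal/mol too high. The blind forecast that the path would run in one stage holds: the path runs in one stage.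

I turn to H4-C7 and H4-C4, the two bonds at H4. 95% of the way along the stretch of the path in which the bonds change, the electronic energy at B3LYP-D3(BJ)/def2-SVP in the gas phase lies 17.7 kcal/mol above the complex of the two partners; H4-C7 measures 1.12 Å (bond order 0.83), H1-N3 measures 1.02 Å (0.87), H4-C4 measures 1.84 Å (0.08), O1-H1 measures 2.00 Å (0.03). The path goes on beyond the point at 95% of that stretch: the energy there is still 4.1 kcal/mol above the minimum at the product end of the path. In the calculation the step has a 13.6 kcal/mol reaction energy at B3LYP-D3(BJ)/def2-SVP in the gas phase, in electronic energy, between the minima at the two ends of the path.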